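In `[CH2:5]=[S+:4][O-:1]` the carbon C5 is a methylene end, double-bonded to S4, which bears a formal positive charge and carries O1, with its formal negative charge. In `C[C:9]#[CH:7]` a methyl group sits on C9 and a hydrogen on C7, the two carbons of the triple bond. The right-hand side of the drawing is `C[C:9]1=[CH:7][O:1][S:4][CH2:5]1`. The step drawn here, read from left to right, is a 1,3-dipolar cycloaddition of a sulfine (a thiocarbonyl oxide) to an alkyne. Two bonds form: C5-C9 joins the methylene carbon to the methyl-bearing alkyne carbon, and O1-C7 joins the oxygen to the hydrogen-bearing alkyne carbon. C5-S4 drops to a single bond. C9-C7, drawn triple in the alkyne, is drawn double in the product. The formal charges on S4 and O1 are gone from the product, which is neutral as drawn. Its ring has five members, C9, C7, O1, S4 and C5, and the methyl group on C9 is its one substituent.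

A reaction energy is the difference between the separate, relaxed molecules of the two sides; both levels are run on one set of geometries, from B3LYP-D3(BJ)/def2-SVP; the energies are electronic, in the gas phase. This step's reaction energy reads -63.5 kcal/mol at B3LYP-D3(BJ)/def2-SVP and -45.2 kcal/mol at B3LYP-D3(BJ)/def2-TZVP, a shift of +18.3 kcal/mol. Among the 679 steps counted for this class, the same change of level shifts the reaction energy by +19.0 kcal/mol in the median, by +17.7 kcal/mol to +20.7 kcal/mol in eight of ten; among those counted, this step lies inside that span. Given a further step of the class, the class's rule gives its reaction energy at B3LYP-D3(BJ)/def2-TZVP as the one at B3LYP-D3(BJ)/def2-SVP plus 19.0 kcal/mol, with a margin of 1.7 kcal/mol, as far as that span reaches from the median; it is the shift's spread that the margin measures: how near either level comes to the true value is another matter. On this step: -63.5 kcal/mol plus 19.0 kcal/mol gives -44.5 kcal/mol, against -45.2 kcal/mol at B3LYP-D3(BJ)/def2-TZVP, 0.7 kcal/mol away, inside the margin.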